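`CC(C)O[C:2](/[CH:5]=[N:1]/C)=[N+:7]=[N-:8]>>CC(C)O[c:2]1[cH:5][n:1](C)[n:8][n:7]1`

`C/[N:1]=[CH:5]/[CH:2]=[N+:7]=[N-:8]>>C[n:1]1[cH:5][cH:2][n:7][n:8]1`

The two reactions drawn here belong to one class: read from left to right, each is a ring closure of an alpha-diazoimine to a 1,2,3-triazole.

Both reactions start from the same imine and diazo chain and close the same ring. In the isopropoxy member and the hydrogen member alike, the chain of five atoms runs N1, C5, C2, N7, N8. N1 is the imine nitrogen and carries a methyl group, C5 is the imine carbon and carries a hydrogen, and C2 is the diazo carbon, with N7 as the central diazo nitrogen and N8 as the terminal one. The new bond is N1-N8, joining the two ends of the chain; it is the one bond that forms, and no bond breaks as drawn. In the same step, N1-C5 and C2-N7 each drop to a single bond and C5-C2 rises to a double bond. The one change between the members is the group on C2: an isopropoxy group, bound through its oxygen, in the isopropoxy member, and a hydrogen in the hydrogen member. C2 is the middle atom of the chain, two bonds from N1 and two bonds from N8, and it is one end of C5-C2. Each product is a triazole with the methyl group on N1 and the varied group on C2. The ring has five atoms, three nitrogens and two carbons.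

The numbers compared are electronic energies at B3LYP-D3(BJ)/def2-SVP; gaps of 1.0 kcal/mol or less are left uncalled; both media use one set of geometries, optimised in the gas phase; the zero of both barriers is the reactant at its lowest located minimum. The barriers in the gas phase are 6.6 kcal/mol for the isopropoxy member and 7.9 kcal/mol for the hydrogen member; between the two lies a gap of 1.3 kcal/mol, the isopropoxy member being the lower. In a conductor-like polarizable continuum model of acetonitrile the calculation gives 6.4 kcal/mol for the isopropoxy member and 8.3 kcal/mol for the hydrogen member: the isopropoxy member has the lower barrier, by 1.9 kcal/mol. The isopropoxy member's barrier moves by -0.2 kcal/mol from the gas phase to the conductor-like model of acetonitrile, the hydrogen member's by +0.4 kcal/mol: the gap (the hydrogen member's barrier less the isopropoxy member's) goes from +1.3 kcal/mol to +1.9 kcal/mol and so moves by 0.6 kcal/mol. Among 31 counted pairs that 31 reactions of the class form, 0.4 kcal/mol is the median size of a barrier's move and 0.6 kcal/mol that of a gap's; eight of ten gaps move by 0.9 kcal/mol or less; of the 18 pairs whose gap is called in the gas phase, the order in the conductor-like model of acetonitrile is the same in 14, the reverse in none and too close to call in 4; this pair is among those counted. With a further pair of the class in view, the gap in the conductor-like model of acetonitrile is estimated as the gap in the gas phase, plus or minus 0.9 kcal/mol in eight cases of ten; a barrier by itself moves by 0.4 kcal/mol in the median, no further than a gap (0.6 kcal/mol); these numbers leave aside how near the continuum model comes to the truth. This pair's own move of the gap, 0.6 kcal/mol, lies within the 0.9 kcal/mol that covers eight cases of ten; the pair's order holds: the isopropoxy member has the lower barrier in the gas phase and in the conductor-like model of acetonitrile.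

How often such an estimate holds was counted on some computed cases of the class; for further cases it may hold less often.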